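Start with what sits on the reacting atoms. Formaldehyde, `[CH2:2]=[O:4]`: C2 carries two hydrogens and a double bond to O4, nothing else. The imine, `C[CH2:8]/[C:3]([CH3:7])=N/C`: C3 has a double bond to a nitrogen bearing a methyl group, plus two carbon arms: C7, a methyl carbon with H7 as one of its hydrogens, and C8, the methylene end of an ethyl group. Whole step as drawn: `[O:4]=[CH2:2].C/N=[C:3](\[CH3:7])[CH2:8]C>>CN=[C:3]=[CH2:7].C[CH2:8][CH2:2][OH:4]`. In this step, as in every member of its class, a carbon-carbon bond forms, a hydrogen-oxygen bond forms, a carbon-carbon bond breaks, a carbon-hydrogen bond breaks, a carbon-carbon single bond becomes a double bond and a carbon-oxygen double bond becomes a single bond; the members are steps that start from two molecules, all from a public data set and recomputed here. Membership goes by the changing bonds and by which of them share an atom, not by what else the molecules bear; the largest member has 10 non-hydrogen atoms. Now with the labels. The ethyl group changes partners: C8-C3 breaks and C2-C8 forms. On the other arm of the imine, H7 goes over to oxygen: H7-C7 breaks and O4-H7 forms. C7-C3 rises to a double bond, and C2-O4 drops to a single bond. The reacting atoms C2, C8, C3, C7, H7 and O4 form a ring of six atoms at the saddle point. New in the products: propanol, `C[CH2:8][CH2:2][OH:4]`, where C2 now bears the ethyl group and a hydroxyl oxygen, and the ketenimine, `[CH2:7]=[C:3]=NC`, where C3 holds double bonds to C7 and to nitrogen and C7 is a methylene end. In this class two molecules meet at the saddle point; its barriers here are measured from the separated molecules, at B3LYP-D3(BJ)/def2-SVP, gas phase, on that level's own geometries and harmonic frequencies. Vibrations keep half a quantum each even at absolute zero: the zero-point energy; its change on the way to the saddle point goes into the barrier. -0.6 kcal/mol: that is the correction of this step, whose barrier is 79.6 kcal/mol in electronic energy and 79.0 kcal/mol with zero-point energy. 48 steps of the class are counted: their median correction is -2.1 kcal/mol, and four of five run from -3.6 kcal/mol to -0.9 kcal/mol; this step's correction lies over that range. With 2.1 kcal/mol taken off, the electronic barrier met the barrier with zero-point energy within 1.5 kcal/mol in at least four of five counted steps; the same serves for a further step of the class. For this step the median correction gives 77.5 kcal/mol, the computed barrier 79.0 kcal/mol: a gap of 1.5 kcal/mol, inside the margin; the margin is the longer of that range's two sides from the median, so a step beyond the end nearer the median can still lie inside it.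

How often such an estimate holds was counted on some computed cases of the class; for further cases it may hold less often.

On the same geometries the more reliable ωB97M-V/def2-TZVP gives this step an electronic barrier of 88.5 kcal/mol.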